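How far along its path does the saddle point of this step lie, and how does that compare with other steps of its class?

Let us start with what sits on the reacting atoms, reading the labelled reaction as drawn: `CC(C(C)C)=[C:3]=[O:4].C[C:7](F)=[C:6]=O>>C/C(C(C)C)=[C:3]1/[O:4][C:6](=O)[C@:7]1(C)F`. The step drawn here, read from left to right, is a [2+2] cycloaddition of two ketenes to a 4-alkylidene beta-lactone (the diketene type).

On the left stands `CC(=[C:3]=[O:4])C(C)C`. Its central ketene carbon is C3. On one side C3 carries O4, and on the other it is doubly bonded to an unlabelled carbon that bears a methyl group and an isopropyl group. C3 itself holds nothing beyond those two double bonds, and the methyl and isopropyl groups sit one atom away from it.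

The partner is `C[C:7](F)=[C:6]=O`. Here the groups stand directly on a reacting atom: C7 bears a methyl group and a fluorine atom, and it is doubly bonded to C6. C6 is the central carbon of this ketene, and its other double bond goes to an oxygen that carries no label.

Now count what has to change. Two bonds form. C7-C3 forms, and it joins the fluorine-bearing carbon of one ketene to the central carbon of the other. C6-O4 forms as well, and it joins the central carbon of the fluorine-bearing ketene to the oxygen of its partner. Each ketene also gives up one double bond: C3-O4 drops to a single bond, and C7-C6 drops to a single bond.

Walk round the product `C/C(=[C:3]1/[O:4][C:6](=O)[C@:7]1(C)F)C(C)C` and you pass C3, O4, C6 and C7, and return to C3. This ring has four members, three carbons and one oxygen. O4 stands in the ring between C3 and C6, with a single bond to each. The carbon-carbon double bond at C3 remains, now outside the ring and still carrying the methyl and isopropyl groups. The carbon-oxygen double bond at C6 remains too. C7 keeps its methyl group and its fluorine atom, and with C3 and C6 as its other two neighbours it is a stereocentre, drawn as one configuration.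

Counted from the complex of the two partners, the energies are electronic, at B3LYP-D3(BJ)/def2-SVP in the gas phase; how far a bond has come is measured by the share made of its change in Wiberg bond order from end to end of the path. The step has a barrier of 19.3 kcal/mol and a reaction energy of -38.3 kcal/mol. The saddle point in numbers: C7-C3 2.04 Å (bond order 0.35) and C6-O4 2.24 Å (bond order 0.16). There the two forming bonds have come 26% of their way on the mean; in its class, 251 steps computed alike, the median is 33% and eight of ten lie between 26% and 44%: this step lies at the lower edge of that span, within a point of its end. Halved at the median of their reaction energies, -30.8 kcal/mol, these steps show a median of 28% at the saddle points of the more downhill half and of 39% in the other half: in this class the bonds have come less far at the saddle points of the more downhill steps; this step is of the more downhill half. Three classes computed alike, in the order of their median reaction energies, each with that median and with the median of how far the bonds have come at its saddle points: 158 steps of the kind a 1,3-dipolar cycloaddition of an azimine to an alkyne: -51.5 kcal/mol, 30%; this step's own class, 251 steps: -30.8 kcal/mol, 33%; 408 steps of the kind a cheletropic loss of sulfur dioxide from a 3-sulfolene to a diene: +1.1 kcal/mol, 54%. In 97 of every 100 steps of this step's class the bond that stands in C7-C3's place is further along at the saddle point than the one in C6-O4's, in 0 the other way round; in 3 the two are level or no call can be made; in this step C7-C3 is the further along. In this step's class the bonds have come within 11 points of the class's median in eight of ten or more of the steps: so much to allow for on a next step of the class; less far the more downhill that next step is. At the more reliable ωB97M-V/def2-TZVP the median reaction energy for the cheletropic loss of sulfur dioxide from a 3-sulfolene to a diene would be about +14 kcal/mol in place of +1.1 kcal/mol.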